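Which bonds change, and between which labelled atoms, in the step `CO[B:1](OC)[C:4](C)(C)[C:2](C#N)=[O:3]>>CO[B:1](OC)[O:3][C:2](C#N)=[C:4](C)C`? In the reactant, B1 carries two methoxy groups and is bonded to C4, a quaternary carbon that also bears two methyl groups and C2. C2 is the carbonyl carbon: it is doubly bonded to O3 and carries the cyano group. O3 is bonded to C2 alone, and B1 and O3 are three bonds apart, along B1-C4, C4-C2 and C2-O3. The step drawn here, read from left to right, is a 1,3-shift of boron from carbon to oxygen in an alpha-boryl ketone. B1-O3 forms and B1-C4 breaks, both at boron. C4-C2 rises to a double bond, and C2-O3 drops to a single bond. In the product, B1 has three oxygen neighbours, O3 and the two of the methoxy groups, and no carbon neighbour; O3 now links B1 to C2, and C2 and C4 are the two carbons of an alkene. Both barriers start from the reactant at its lowest located minimum; B3LYP-D3(BJ)/def2-SVP, gas phase, is the level of geometries, harmonic frequencies and energies alike; in this class one molecule passes through the saddle point. To the electronic barrier is added the change in zero-point energy, the energy that a molecule's vibrations keep even at absolute zero. With zero-point energy the barrier of this step reads 28.8 kcal/mol, in electronic energy 30.4 kcal/mol: they differ by the correction, -1.6 kcal/mol. Four in five corrections among 88 counted steps of this class fall between -2.0 kcal/mol and -0.1 kcal/mol; the median is -1.4 kcal/mol; the step told here lies inside that range. Taking 1.4 kcal/mol off the electronic barrier of each of these steps gave the one with zero-point energy to within 1.3 kcal/mol in at least four cases in five: the margin to keep. What the median correction gives here, 29.0 kcal/mol, misses the computed 28.8 kcal/mol by 0.2 kcal/mol: inside the margin.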